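Let us put the two molecules on the board. The dipole is `C=C[C:6]#[N+:5][O-:7]`: C6 carries a vinyl group, N5 sits in the middle with the positive formal charge, and O7 at the end bears the negative one. The alkene is `C[C:9](F)=[CH2:8]`: C9 carries a methyl group and a fluorine, while C8 is a plain methylene end. In the product `C=C[C:6]1=[N:5][O:7][C@@:9](C)(F)[CH2:8]1` the C6-C8 bond forms and the O7-C9 bond forms, so a ring closes. C6-N5 drops to a double bond and C8-C9 drops to a single bond.

How high is the climb, judged from the drawing alone? The forecaster reasoned that the vinyl group stabilises the dipole and should make it somewhat slower to react. It thought that the two substituents on C9 would add some cost, and it expected next to no help from the fluorine. For the energy released, the forecaster argued that two new sigma bonds in exchange for pi bonds should pay off strongly. It expected the fluorine next to the ring oxygen to stabilise the product, and it expected the vinyl group to conjugate with the new double bond.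

Now we need a convention: what follows is electronic energy at ωB97M-V/def2-TZVP on geometries from B3LYP-D3(BJ)/def2-SVP in the gas phase wherever nothing else is named, with each barrier counted from the separated molecules. For our saddle point, where the reacting atoms form a ring of five atoms, the calculation gives a barrier of 13.9 kcal/mol in electronic energy above the separated molecules at ωB97M-V/def2-TZVP//B3LYP-D3(BJ)/def2-SVP in the gas phase. On this height, the blind forecast of 14.0 kcal/mol for the barrier in electronic energy above the separated molecules at ωB97M-V/def2-TZVP//B3LYP-D3(BJ)/def2-SVP in the gas phase lies 0.1 kcal/mol over the calculated value and counts as a hit. The far side of the step lies at a reaction energy of -58.6 kcal/mol in electronic energy between the separate, relaxed molecules of the two sides at ωB97M-V/def2-TZVP//B3LYP-D3(BJ)/def2-SVP in the gas phase. The blind forecast of -45.0 kcal/mol for the reaction energy in electronic energy between the separate, relaxed molecules of the two sides at ωB97M-V/def2-TZVP//B3LYP-D3(BJ)/def2-SVP in the gas phase lies 13.6 kcal/mol over the calculated value.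

From where do we count? The two partners can first form a complex, and from that zero we get a barrier of 18.4 kcal/mol in electronic energy above the complex of the two partners at ωB97M-V/def2-TZVP//B3LYP-D3(BJ)/def2-SVP in the gas phase. At the level of the geometries themselves, counted from the complex of the two partners the barrier in electronic energy at B3LYP-D3(BJ)/def2-SVP in the gas phase is 6.9 kcal/mol higher than counted from the separated molecules. One caution: in a basis of this size each partner borrows the other's basis functions once the two are close, which lowers the complex and the transition state by a few kcal/mol against the separated molecules (basis-set superposition).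

Next we keep the geometries and change the level. Set side by side, the barrier in electronic energy above the separated molecules in the gas phase, always with the saddle point and the minima on both sides as optimised at B3LYP-D3(BJ)/def2-SVP, comes to 9.0 kcal/mol at B3LYP-D3(BJ)/def2-SVP, 14.3 kcal/mol at ωB97X-D/6-311+G(d,p), 12.9 kcal/mol at ωB97X-D/def2-SVP, 15.6 kcal/mol at ωB97X-D/def2-TZVP and 13.9 kcal/mol at ωB97M-V/def2-TZVP. Against the geometry's own level, in electronic energy in the gas phase, the change from B3LYP-D3(BJ)/def2-SVP to ωB97X-D/def2-SVP//B3LYP-D3(BJ)/def2-SVP raises the barrier, counted from the separated molecules, by 3.8 kcal/mol. With the other two basis sets, in electronic energy in the gas phase, the change from B3LYP-D3(BJ)/def2-SVP to ωB97X-D/6-311+G(d,p)//B3LYP-D3(BJ)/def2-SVP raises the barrier, counted from the separated molecules, by 5.3 kcal/mol, and in electronic energy in the gas phase, the change from B3LYP-D3(BJ)/def2-SVP to ωB97X-D/def2-TZVP//B3LYP-D3(BJ)/def2-SVP raises the barrier, counted from the separated molecules, by 6.6 kcal/mol.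

The medium comes at the end. For toluene, going from the gas phase to a conductor-like polarizable continuum model of toluene at B3LYP-D3(BJ)/def2-SVP, in electronic energy, moves the barrier, counted from the separated molecules, by 0.6 kcal/mol, which counts as about the same. For acetonitrile, going from the gas phase to a conductor-like polarizable continuum model of acetonitrile at B3LYP-D3(BJ)/def2-SVP, in electronic energy, moves the barrier, counted from the separated molecules, by 1.0 kcal/mol, which counts as about the same, and going from the gas phase to the SMD (solvation model based on density) continuum model of acetonitrile at B3LYP-D3(BJ)/def2-SVP, in electronic energy, moves the barrier, counted from the separated molecules, by 0.7 kcal/mol, which counts as about the same.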